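Both paths start from the same two molecules. Put them on the board: `FC(F)[C:9]#[N+:1][S-:4]` and `C/[CH:8]=[N:2]/c1ccccc1`.

Read the left one along its chain. C9 carries the difluoromethyl group and is triple-bonded to N1, which bears a formal positive charge. N1 is joined to S4, which bears a formal negative charge. The ends of that chain are C9 and S4, with N1 in the middle. Now the right one. C8 carries a methyl group and a hydrogen, N2 carries a phenyl ring, and C8 and N2 are joined by a double bond.

What can these two do with each other? Each end of the chain can bond to one end of the double bond. Whichever way that goes, two new bonds form and a ring closes. Count the ring in either product and you get five atoms. In both products N2-C8 drops to a single bond, and C9-N1, drawn triple at the start, is drawn double.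

So where is the fork? It lies in which end goes to which. One way is `FC(F)[C:9]#[N+:1][S-:4].C/[CH:8]=[N:2]/c1ccccc1>>C[C@@H:8]1[S:4][N:1]=[C:9](C(F)F)[N:2]1c1ccccc1`. This is the carbon to dipole sulfur path: C9-N2 forms and S4-C8 forms, and the ring runs C8, S4, N1, C9, N2. The other way is `FC(F)[C:9]#[N+:1][S-:4].C/[CH:8]=[N:2]/c1ccccc1>>C[C@H:8]1[C:9](C(F)F)=[N:1][S:4][N:2]1c1ccccc1`. The carbon to dipole carbon path: this way round is one of two ways in which these two partners could add; calculation alone does not settle which way such partners take in an experiment. In this one C9-C8 forms and S4-N2 forms, and the ring runs C8, C9, N1, S4, N2. Look at the sulfur atom: in one product it is bonded to a carbon and a nitrogen, in the other to two nitrogens.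

Two questions are open. How far have the new bonds come when each path reaches its transition state? And how high is each barrier, counted from a common zero?

Take the geometry first. Follow the carbon to dipole sulfur path forward and you arrive at C9-N2 at 1.98 Å and S4-C8 at 2.99 Å at the transition state of the carbon to dipole sulfur path. How much of the bonding is that? Fix your yardstick: bond orders are Wiberg bond orders in the IAO basis, at B3LYP-D3(BJ)/def2-SVP. With that yardstick, the two forming bonds have made 24% of their change in bond order on average at the transition state of the carbon to dipole sulfur path.

Now the other route. Follow the carbon to dipole carbon path and the optimised structure has C9-C8 at 2.08 Å and S4-N2 at 2.79 Å at the transition state of the carbon to dipole carbon path. With the same yardstick, the two forming bonds have made 30% of their change in bond order on average. Which of its two new bonds has come further? C9-C8 is further along than S4-N2 at the transition state of the carbon to dipole carbon path.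

Now the energies. The setting, unless another is named: electronic energy, ωB97M-V/def2-TZVP//B3LYP-D3(BJ)/def2-SVP, the gas phase; a barrier is measured from the separated molecules. What barrier does each path have from that common zero? Going from the carbon to dipole sulfur path to the carbon to dipole carbon path raises the barrier in electronic energy above the separated molecules at ωB97M-V/def2-TZVP//B3LYP-D3(BJ)/def2-SVP in the gas phase by 12.9 kcal/mol, from -1.2 kcal/mol to 11.7 kcal/mol. What is the verdict between the two? The carbon to dipole sulfur path is favoured over the carbon to dipole carbon path, of the paths computed.

What sets the two transition states apart? Start with the progress of the forming bonds: the mean share of their change in bond order that the two forming bonds have made at the transition state of the carbon to dipole sulfur path, 24%, is smaller than that at the transition state of the carbon to dipole carbon path, 30%. Where do they stand along the path? The transition state is early in both paths. And the synchronicity? The synchronicity at the transition state of the carbon to dipole sulfur path, 0.72, and that at the transition state of the carbon to dipole carbon path, 0.73, are about the same.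

Now look at the two products you drew. The reaction energy in electronic energy between the separate, relaxed molecules of the two sides at ωB97M-V/def2-TZVP//B3LYP-D3(BJ)/def2-SVP in the gas phase on the carbon to dipole carbon path, -44.0 kcal/mol, is higher than that on the carbon to dipole sulfur path, -53.4 kcal/mol.

One more comparison closes the case, and you can set it beside the gap you already have: the barrier in electronic energy above the separated molecules at B3LYP-D3(BJ)/def2-SVP in the gas phase on the carbon to dipole carbon path, 3.4 kcal/mol, is higher than that on the carbon to dipole sulfur path, -5.2 kcal/mol.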